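The first thought of a forecaster shown these structures would go to the carbon that would have to travel. The reaction as drawn is `O=[C:5]([N:8]=[N+:7]=[N-:3])[C:4]1(c2ccco2)CC1>>[N:3]#[N:7].O=[C:5]=[N:8][C:4]1(c2ccco2)CC1`. As drawn, from left to right, this step is a Curtius rearrangement. On the left, C5 carries the carbonyl oxygen and is bonded to C4 and to the chain N8, N7, N3. That chain is drawn with a positive formal charge on N7 and a negative formal charge on N3. C4 is a member of a three-membered ring, whose other two atoms are methylene carbons, and it also bears a five-membered ring that contains an oxygen atom. On the right there are two molecules. N7 and N3 have left as dinitrogen, and in the other molecule C4 stands on N8, with N8 bonded to C5 and C5 still bonded to its oxygen. C4-N8 forms, while C4-C5 and N8-N7 break. C5-N8 rises to a double bond, and N7-N3 becomes the triple bond of dinitrogen.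

The forecaster pictured C4 sliding from C5 to N8 as N8-N7 stretched. It reasoned that the bent bonds of the three-membered ring would donate readily into the nitrogen losing dinitrogen. The forecaster argued that the furyl group would support partial positive character on C4. Both effects should bring the free-energy barrier somewhat below that of a simple alkyl case. The forecaster expected C4 to bridge C5 and N8 at the saddle point. From that picture C4-C5 should be appreciably stretched, and C4-N8 should be only partly formed. The forecaster reasoned that bond breaking would run ahead of bond making, and it reasoned that the departure of dinitrogen would drive the step. It concluded that the transition state would be central.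

How high is the climb? The energies that answer this stand on one footing: what follows is free energy (low modes after Grimme, 1 atm) at ωB97M-V/def2-TZVP on geometries from B3LYP-D3(BJ)/def2-SVP in the gas phase wherever nothing else is named, with each barrier counted from the minimum at the reactant end of the path. With the saddle point and the minima on both sides kept as optimised at B3LYP-D3(BJ)/def2-SVP, the barrier in free energy (low modes after Grimme, 1 atm) above the minimum at the reactant end of the path in the gas phase comes to 34.9 kcal/mol at B3LYP-D3(BJ)/def2-SVP, 28.7 kcal/mol at B3LYP-D3(BJ)/def2-TZVP, 30.4 kcal/mol at M06-2X/6-311+G(d,p), 40.0 kcal/mol at PBE0-D3(BJ)/def2-SVP and 27.4 kcal/mol at ωB97M-V/def2-TZVP. The blind forecast of 27.0 kcal/mol for the barrier in free energy (low modes after Grimme, 1 atm) above the minimum at the reactant end of the path at ωB97M-V/def2-TZVP//B3LYP-D3(BJ)/def2-SVP in the gas phase was 0.4 kcal/mol too low, which counts as a hit. For the step as a whole, the calculation arrives at a reaction energy in free energy (low modes after Grimme, 1 atm) between the minima at the two ends of the path at ωB97M-V/def2-TZVP//B3LYP-D3(BJ)/def2-SVP in the gas phase that comes to -57.3 kcal/mol.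

The geometry of the saddle point comes next, beginning with the bond that is lost. The optimised structures have C4-C5 at 1.49 Å at the reactant end of the path and C4-C5 at 1.58 Å at the transition state. The forecast of 1.90 Å for C4-C5 was 0.32 Å too long. The new bond is the next to look at. The path ends with C4-N8 at 1.41 Å at the product end of the path, and the saddle point has C4-N8 at 2.18 Å at the transition state. The forecast of 2.15 Å for C4-N8 was 0.03 Å too short, which counts as a hit. For the bond to the departing nitrogen, the calculation has N8-N7 at 1.24 Å at the reactant end of the path and N8-N7 at 1.77 Å at the transition state.

Bond orders take the question of position further, and the charges are IAO charges and the bond orders are of Wiberg's kind, in the IAO basis, at B3LYP-D3(BJ)/def2-SVP. The saddle point has C4-N8 with a bond order of 0.15 at the transition state, C4-C5 with a bond order of 0.78 and N8-N7 with a bond order of 0.51. The two bonds that change in order alone stand at C5-N8 with a bond order of 1.43 and N7-N3 with a bond order of 2.85. The bond order of N8-N7 at the transition state, 0.51, is smaller than that of C4-C5, 0.78. The atom that departs with N3 carries a charge of 0.36 e on N7 at the reactant end of the path and a charge of 0.15 e on N7 at the transition state.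

How far has each bond come? N8-N7 has covered 65% of the way to its product bond order, C4-C5 has covered 23% of the way to its product bond order and C4-N8 has covered 14% of the way to its product bond order. The three forming and breaking bonds have made 34% of their change in bond order on average, with a synchronicity of 0.54 at the transition state. The path has a single stage. Along the path N8-N7 changes before C4-N8, and along the path C4-C5 lags behind N8-N7. As to the place of the saddle point on that path, the blind forecast that the transition state would be central does not hold: the saddle point is early.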